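What goes on in `c1(ccc(N[CH:1]CC(c2ccccc2)=O)cc1C)C.O(C([CH:5]=[CH2:7])=O)C>>c1ccc(cc1)C(C[C@H:1](Nc1cc(c(C)cc1)C)[CH2:7][CH:5]C(=O)OC)=O`, and how high is its barrier?

Let us read the drawing. C1 carries one hydrogen and an unpaired electron. It is bonded to a nitrogen that bears a dimethyl-substituted phenyl ring, and to a methylene joined to a benzoyl group. In the methyl acrylate, C5 carries the ester group and C7 is the methylene end. One new bond forms, C1-C7, and C7-C5 becomes single. In the product the unpaired electron stands on C5, next to the ester group.

What happens here is an addition of a carbon radical to an alkene that carries an acceptor group.

The forecaster reasoned that the nitrogen lone pair would donate into the orbital at C1. It thought that this radical would be nucleophilic. The forecaster expected charge transfer to the acrylate to help the transition state. It judged that the step would release energy. The forecaster concluded that the transition state would be early, with a long forming bond. For the barrier, the forecaster assumed that dispersion and stacking would bind the partners in the gas phase. A contact between the nitrogen-hydrogen group and a carbonyl group might add to that binding, it reasoned. It argued that part of this binding would be lost at the ordered transition state, and that this would raise the apparent barrier.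

Now the transition state. The computed structure shows C1-C7 of length 2.30 Å at the transition state and C7-C5 at 1.36 Å at the transition state. The forecast of 2.30 Å for C1-C7 is exactly the calculated value. For comparison, the computation gives C7-C5 measuring 1.32 Å at the path's start, C7-C5 at 1.48 Å at the end of the path and C1-C7 at 1.55 Å at the product end of the path.

Next comes the height. Counting starts at the two partners' complex, with gas-phase electronic energy. Energies and coordinates were produced by OrbMol v2 (a neural network potential). For this step the calculation arrives at a barrier of 3.2 kcal/mol. The blind guess of 9.0 kcal/mol for the barrier lies 5.8 kcal/mol over the calculated value. Finally, the step as a whole comes out with a reaction energy of -20.4 kcal/mol, from the first minimum to the last. The barrier is counted from one conformer and arrangement of the partners, and a lower one is not ruled out. The potential was trained to match ωB97M-V/def2-TZVPD.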